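`C[C:2](c1ccc(Nc2nc(-c3ccc(Br)cc3)cs2)cc1)=[O:4].[RuH:5]1<-2<-3<-4<-5<-6(<-[NH2:1]CC[N]1S(=O)(=O)c1ccc(cc1)C)<-[cH]1[c]6(C)[cH]2[c]5([cH]3[c]41C)C`

Next to the metal I find H5 on Ru5, and N1 with its H1. I write the step out: `C[C:2](c1ccc(Nc2nc(-c3ccc(Br)cc3)cs2)cc1)=[O:4].[RuH:5]1<-2<-3<-4<-5<-6(<-[NH2:1]CC[N]1S(=O)(=O)c1ccc(cc1)C)<-[cH]1[c]6(C)[cH]2[c]5([cH]3[c]41C)C>>C[C@H:2](c1ccc(Nc2nc(-c3ccc(Br)cc3)cs2)cc1)[OH:4].[Ru:5]<-1<-2<-3<-4<-56([N](S(=O)(c7ccc(C)cc7)=O)CC[NH:1]6)<-[c]6([cH]5[c]4(C)[cH]3[c]1(C)[cH]26)C`. At the start Ru5 carries mesitylene and a tosylated ethylenediamine. The other molecule is an aryl ketone, where C2 carries O4, a methyl group and a benzene ring. That ring bears an amino group at its para position, and the amino group leads to a ring of sulfur, nitrogen and carbon with a bromophenyl group on it. What happens here is the reduction of a carbonyl group by a ruthenium hydride and the amine bound beside it. In the drawing C2-H5 and O4-H1 form, and Ru5-H5 and N1-H1 break. A neural network potential named OrbMol v2 gave both energies and geometries. The two drawn molecules form a single complex at the start and at the end.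

The forecaster saw the drawing, the kind of step, the method and a note on the starting form, and no number. The forecaster pictured H5 attacking C2 while N1-H1, already hydrogen-bonded to O4 in the reactant form, delivered its proton, with the hydride leading and the proton following late through a compact ring. It reasoned that the barrier excluded the cost of bringing the partners together and judged it small on that account. It credited the tosyl group with helping the proton transfer, the mesitylene with supporting hydride donation, and the aryl ring on C2 with a stabilising contact with the ring ligand. Against this it weighed the para amino group, which it expected to reduce the electrophilicity of C2 and lift the barrier slightly above that of a plain aryl ketone. It judged the end mildly uphill, with the lost carbonyl conjugation and the new unsaturated metal amide largely offset by nitrogen donation to the metal and by hydrogen bonding between alcohol and amide. For the transition state it expected H5 to remain near the metal and C2-H5 to remain long.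

Now I open the calculation. Where does H5 stand? C2-H5 is 1.25 Å at the saddle, and on C2-H5 at the saddle the forecaster said 1.52 Å, which is 0.27 Å too long. Ru5-H5 is 1.96 Å in the transition state, and the guess of 1.72 Å for Ru5-H5 in the transition state lay 0.24 Å too short. And the proton? N1-H1 is 1.12 Å at the saddle point, and O4-H1 comes to 1.41 Å in the transition state. O4-C2 is 1.32 Å at the saddle, and at the saddle point Ru5-N1 reads 2.09 Å. The angle N1-H1-O4 is 167° in the transition state, and the angle Ru5-H5-C2 is 148° at the transition state. At the saddle point the hydride lies nearer to carbon than to the metal but still bridges both, and the proton is on the move. The aromatic ring on C2 faces the ring ligand of Ru5, and the opposite arrangement was not computed. Bond lengths at the start and the end are left out, as too few were checked. A stop on the way, at an ion pair in which only the hydride has moved, is not ruled out by this method, and it would mean a second saddle point.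

OrbMol v2 aims to copy ωB97M-V/def2-TZVPD, and a small network trained at that level on similar steps corrected the electronic energies. I turn to the energies. The measure is gas-phase electronic energy, from the first minimum. I find a 23.0 kcal/mol barrier. Just one starting arrangement and conformer of the partners was followed. For the barrier the guess stood at 9.0 kcal/mol, 14.0 kcal/mol too low. The end lies 8.6 kcal/mol above the start, and on the end minus the start the forecaster offered 3.0 kcal/mol, which is 5.6 kcal/mol too low. The alcohol complex then faces an activation barrier of 14.4 kcal/mol for the way back. Zero-point energy is left out of the electronic energies, and a hydrogen moves in this step. The other steps of the cycle were not computed.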